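Notes for later, this one step. Start at the reactant end of the path, where no bond has changed yet, and read the reaction as drawn: `CC(=O)OC[CH:8]=[O+:9][BH3-:7]>>CC(=O)OC[CH2:8][O:9][BH2:7]`.

As drawn, from left to right, this step is a hydride shift from boron to carbon in the Lewis adduct of a borane and a carbonyl compound.

Now the reactant end, atom by atom. C8 is the carbonyl carbon. It carries one hydrogen of its own and a methylene carbon, and it is drawn doubly bonded to O9, so the carbonyl partner is an aldehyde. O9 has a formal plus charge and is bonded on its other side to B7. B7 has a formal minus charge and carries three hydrogens, and H7 is the one of those that moves. One plus and one minus: the adduct is neutral overall as drawn.

What sits next to the reacting atoms? The methylene carbon on C8 bears the single-bonded oxygen of an ester group, and the acyl side of that ester ends in a methyl group. The ester keeps the same connections in both drawings, and none of its bonds stands among those that change. The other two hydrogens on B7 also stay where they are.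

Next, the bonds, one at a time. H7-C8 forms. B7-H7 breaks. C8-O9 drops to a single bond. B7-O9 is a single line in both drawings. Note the layout: B7 and C8 are both direct neighbours of O9, and H7 goes from one of these neighbours to the other.

Now read the product end. C8 has four single bonds: to the former H7, to its own hydrogen, to the methylene carbon and to O9. It is a second methylene group now, and the chain runs from boron through oxygen and the two methylene carbons to the ester oxygen. B7 has three neighbours, O9 and the two unnamed hydrogens. O9 has two neighbours, as in the reactant. Both formal charges are gone from the drawing, and the product is a neutral alkoxyborane carrying the same ester group.

Counted from the minimum at the reactant end of the path, the energies are electronic, at B3LYP-D3(BJ)/def2-SVP in the gas phase; how far a bond has come is measured by the share made of its change in Wiberg bond order from end to end of the path.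

14.7 kcal/mol up to the saddle point, -40.2 kcal/mol from end to end of the path.

The saddle point in numbers: H7-C8 2.02 Å (bond order 0.08) and B7-H7 1.25 Å (bond order 0.85).

The 180 steps of its class, computed alike, have a median of 11% for how far the two forming and breaking bonds have come at the saddle point, and eight of ten lie between 4% and 14%; here it is 11% on the mean: this step lies inside that span.

These steps split at their median reaction energy, -37.6 kcal/mol: the more downhill half has its saddle points at a median of 12%, the other half at 9%: 3 points apart, the more downhill half the further along, but step by step the tie is weak (a correlation of -0.23 between reaction energy and progress; short of -0.50): in this class the two halves do not part clearly; this step is of the more downhill half.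

Three classes, computed alike and ordered by their median reaction energies, each with that median and, behind it, the median of how far the bonds have come at its saddle points: this step's class, 180 steps: -37.6 kcal/mol, 11%; an uncatalysed four-centre hydrosilylation of an imine, 44 steps: -28.9 kcal/mol, 46%; a loss of carbon dioxide from a 1,3,4-oxadiazol-2(3H)-one to a nitrile imine, 89 steps: +38.3 kcal/mol, 70%.

Eight of ten or more of the steps of this step's class keep within 7 points of its median; allow for as much on a next step of the class.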